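`c1c(cc(c(c1)O)OC)/C=C/c1c(Cc2ccc(O)c(O)c2)c(O)cc(OC[CH:7]=[CH2:8])[c:5]1`

The bond C8-C5 has to be made and no bond has to be broken in `c1c(cc(c(c1)O)OC)/C=C/c1c(Cc2ccc(O)c(O)c2)c(O)cc(OC[CH:7]=[CH2:8])[c:5]1>>c1(/C=C/c2cc(c(O)cc2)OC)c(Cc2ccc(O)c(O)c2)c(O)cc2[c:5]1[CH2:8][CH:7]CO2`. C8-C7, double on the left of the arrow, becomes single on the right. The change drawn is a closure of a six-membered ring by an aryl radical onto an allyl group. On the left, the radical centre is C5, a ring carbon with no hydrogen drawn on it. One of its ring neighbours carries the oxygen of the allyl ether, and the other carries the aryl-substituted ethenyl arm. Further round the same ring stand a hydroxy group and a dihydroxybenzyl group, and neither sits on a reacting atom. In the allyl group, the oxygen is joined to a methylene, the methylene to C7, and C7 to the terminal carbon C8. On the right, the new ring holds C5, the oxygen-bearing ring carbon, the oxygen, the methylene, C7 and C8, and the radical centre is drawn on C7.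

How long is the forming bond at the saddle point, and how has C8-C7 changed there? For the double bond, the calculation gives C8-C7 of length 1.32 Å at the start of the path. Then come C8-C5 measuring 2.33 Å in the transition structure and C8-C7 measuring 1.35 Å at the saddle. The closed ring shows C8-C5 measuring 1.52 Å at the product end and C8-C7 measuring 1.48 Å at the product end of the path.

How high does the barrier lie, and where does the step finish? For the energies, counting starts at the reactant-side minimum, in gas-phase free energy (low modes treated after Grimme, at 298 K and 1 atm). The source of geometries and energies is OrbMol v2, which is a neural network potential. The ring closure carries a barrier of 7.3 kcal/mol. Its balance is a reaction energy that comes to -34.6 kcal/mol between the path's two minima. The path started from one initial conformer. The potential imitates ωB97M-V/def2-TZVPD.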